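Question: what does exchanging the pentafluoroethyl group on the alkene for a cyclopropyl group do to the barrier and the transition state of this cycloaddition?

The ring partner is `C[c:11]1[n:2][n:5][cH:4][n:8][n:9]1`, with a methyl group on C11 and a hydrogen on C4. The alkene of the first member is `FC(F)(F)C(F)(F)[CH:7]=[CH2:3]`, with the pentafluoroethyl group on C7 and a plain methylene end at C3. The alkene of the second member is `C1CC1[CH:7]=[CH2:3]`, with a cyclopropyl group on that same C7. The reaction as drawn for the first member is `C[c:11]1[n:2][n:5][cH:4][n:8][n:9]1.FC(F)(F)C(F)(F)[CH:7]=[CH2:3]>>C[C@@:11]12[N:2]=[N:5][C@@H:4]([N:8]=[N:9]1)[CH2:3][C@H:7]2C(F)(F)C(F)(F)F`. New bonds form at C11-C7 and C4-C3, and the varied group stands directly on C7, an atom that forms one of them. Its new neighbour C11 carries the methyl group.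

The forecaster reasoned that the ring would be the electron-poor partner and that the barrier would hang on how high the occupied orbital of the alkene lay. It reasoned that the cyclopropyl group would donate into the double bond and raise that orbital. The pentafluoroethyl group was expected to pull electron density away and lower that orbital. That group was also expected to get in the way of the methyl group on C11. The forecaster concluded that the cyclopropyl member would have the lower barrier and that both effects would push the gap the same way.

The level is ωB97M-V/def2-TZVP//B3LYP-D3(BJ)/def2-SVP in the gas phase and the energies are given in electronic energy, unless something else is named; a barrier is counted from the separated molecules. On the ordering of the two members, the blind forecast that the cyclopropyl member would have the lower barrier holds: the barrier in electronic energy above the separated molecules at ωB97M-V/def2-TZVP//B3LYP-D3(BJ)/def2-SVP in the gas phase for the cyclopropyl member, 14.2 kcal/mol, is lower than that for the pentafluoroethyl member, 17.1 kcal/mol. In the calculation, the barrier in electronic energy above the separated molecules at ωB97M-V/def2-TZVP//B3LYP-D3(BJ)/def2-SVP in the gas phase of the pentafluoroethyl member lies 2.9 kcal/mol above that of the cyclopropyl member. The blind forecast of 5.0 kcal/mol for the gap by which the cyclopropyl member would lie below the other, both barriers taken in electronic energy above the separated molecules at ωB97M-V/def2-TZVP//B3LYP-D3(BJ)/def2-SVP in the gas phase, came out 2.1 kcal/mol too large.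

Now the two transition states. The bond orders are of Wiberg's kind, in the IAO basis and the charges are IAO charges, at B3LYP-D3(BJ)/def2-SVP. The varied group stands on C7. The bond to ask about next is C11-C7. In the optimised structures, C11-C7 at the transition state of the cyclopropyl member, 2.29 Å, is longer than that bond at the transition state of the pentafluoroethyl member, 2.25 Å. Turning to the ring side, the two members are about the same in the C4-C3 distance, the charge on C11 and the charge on C4, all at the transition state.

Inside each member the two new bonds can be set against each other: C11-C7 at the transition state of the cyclopropyl member, 2.29 Å, is longer than C4-C3, 2.04 Å; likewise, C4-C3 at the transition state of the pentafluoroethyl member, 2.06 Å, is shorter than C11-C7, 2.25 Å. On the alkene carbon that bears the group, the charge on C7 at the transition state of the pentafluoroethyl member, -0.18 e, is more negative than that at the transition state of the cyclopropyl member, -0.09 e. At the methylene end, the charge on C3 at the transition state of the cyclopropyl member, -0.27 e, is more negative than that at the transition state of the pentafluoroethyl member, -0.24 e. As for the position on the path, the transition state is early in both members.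

Where the step ends, the reaction energy in electronic energy between the separate, relaxed molecules of the two sides at ωB97M-V/def2-TZVP//B3LYP-D3(BJ)/def2-SVP in the gas phase for the cyclopropyl member, -25.9 kcal/mol, is lower than that for the pentafluoroethyl member, -23.0 kcal/mol. Finally, the barrier in electronic energy above the separated molecules at B3LYP-D3(BJ)/def2-SVP in the gas phase for the cyclopropyl member, 10.0 kcal/mol, is lower than that for the pentafluoroethyl member, 11.8 kcal/mol.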